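Which bonds have to be made and broken to get from the two molecules on the left of `[N-:5]=[N+:4]=[O:9].Fc1ccc([C:6]#[CH:3])cc1>>Fc1ccc(-[c:6]2[n:5][n:4][o:9][cH:3]2)cc1` to the ring on the right?

Two bonds have to be made, O9-C3 and N5-C6, and each joins an end of one reactant to an end of the other. As drawn, from left to right, this step is a 1,3-dipolar cycloaddition of nitrous oxide to an alkyne.

Take the left side. Nitrous oxide, `[N-:5]=[N+:4]=[O:9]`, is a chain of three atoms, with N5 joined to N4 and N4 joined to O9. N4 carries the formal positive charge and N5 the formal negative one. The alkyne, `Fc1ccc([C:6]#[CH:3])cc1`, has its triple bond between C3 and C6. C3 is the terminal carbon and bears one hydrogen. C6 bears a benzene ring with a fluorine para to the alkyne. N5, N4 and O9 bear no substituent.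

The right side is one molecule, `Fc1ccc(-[c:6]2[n:5][n:4][o:9][cH:3]2)cc1`, with a five-membered ring and no formal charges. That ring runs from C6 to N5, on to N4, to O9, to C3 and back to C6. As for what has to be broken, no pair of bonded atoms comes apart: the double bonds O9-N4 and N4-N5 and the triple bond C3-C6 are all drawn as ring bonds on the right.

Reaction energies are differences between the separate, relaxed molecules of the two sides; the comparison is of electronic energies in the gas phase; both levels are run on one set of geometries, from B3LYP-D3(BJ)/def2-SVP. The reaction energy of this step is -41.7 kcal/mol at M06-2X/def2-TZVP, -44.7 kcal/mol at ωB97M-V/def2-TZVP, a shift of -3.0 kcal/mol. For this class (119 counted steps), the same change of level shifts the reaction energy by -3.3 kcal/mol in the median, by -3.9 kcal/mol to -3.0 kcal/mol in eight of ten; this step, one of those counted, lies at the upper end of that span. With a further step of this class in hand, take 3.3 kcal/mol off its reaction energy at M06-2X/def2-TZVP to estimate the one at ωB97M-V/def2-TZVP; 0.6 kcal/mol is the margin (how far that span reaches from its median); the margin tells how well the one level can stand in for the other in this class, not how accurate either is. On this step: -41.7 kcal/mol less 3.3 kcal/mol gives -45.0 kcal/mol, against -44.7 kcal/mol at ωB97M-V/def2-TZVP, 0.3 kcal/mol away, inside the margin; without the median shift the two values lie 3.0 kcal/mol apart.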